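`N#Cc1ccc([C:9]([CH2:1][O:4][CH:7]=[CH2:6])=[CH2:2])cc1`

One bond has to form and one has to break: C6-C2 forms between two terminal methylene carbons of the substrate, and O4-C1 breaks between the ether oxygen and its methylene neighbour. The substrate is `N#Cc1ccc([C:9]([CH2:1][O:4][CH:7]=[CH2:6])=[CH2:2])cc1`. Read along its open chain, it runs from the methylene carbon C2, double-bonded to C9, through C9 to the methylene carbon C1, on to the ether oxygen O4, then to the methine carbon C7, which is double-bonded to the methylene carbon C6. C9 has three carbon neighbours: C1, C2 and one carbon of a benzene ring. That ring carries a cyano group para to its link with C9. The atoms C1, C2 and C6 each bear two hydrogens and C7 bears one, and none of these four carries any other substituent. The six atoms C2, C9, C1, O4, C7 and C6 make up the ring of reacting atoms at the transition state. Four further bonds change in the same step: C7-O4 rises to a double bond, C1-C9 rises to a double bond, C6-C7 drops to a single bond, and C9-C2 drops to a single bond. The product is `N#Cc1ccc([C:9](=[CH2:1])[CH2:2][CH2:6][CH:7]=[O:4])cc1`, again an open chain attached to the benzene ring. At one end of the chain stands an aldehyde group, made up of C7, its hydrogen and O4. The methylene carbons C6 and C2 link that group to C9. The aryl group stays on C9, which in the product also bears the terminal methylene carbon C1, and the cyano group stays para on the ring.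

For this reaction's class there is a card, counted over 54 reactions that we computed ourselves; as drawn, each is a Claisen-type [3,3]-sigmatropic rearrangement of an allyl vinyl or allyl aryl ether, sulfide or amine, and each has a path that joins its two ends; all of them are computed here along the path that passes through a boat-shaped saddle point, and start from a 5-substituted allyl vinyl ether. A barrier counts from the minimum at the reactant end of the path; all energies are electronic, at ωB97M-V/def2-TZVP//B3LYP-D3(BJ)/def2-SVP in the gas phase. On the card the middle eight tenths of the barriers run from 33.5 kcal/mol to 37.6 kcal/mol, around a median of 35.9 kcal/mol. With each member left out in turn, the median of the others misses its barrier by 1.3 kcal/mol on the mean and comes within two kcal/mol for 83% of them. This reaction's own estimate, made without it, is 35.9 kcal/mol. The barrier from the calculation itself is 35.7 kcal/mol. That lies inside the span of the card's middle eight tenths. The estimate missed by 0.2 kcal/mol, too high; that is smaller than the card's mean error of 1.3 kcal/mol. At the saddle point, for C6-C2 eight of ten of the card's reactions have 2.31 Å to 2.43 Å, the card estimates 2.38 Å, and the calculation gives 2.35 Å; for O4-C1 eight of ten of the card's reactions have 1.87 Å to 1.97 Å, the card estimates 1.94 Å, and the calculation gives 1.90 Å. By how far its bonds have changed, this is a central transition state.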